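Notes for later. Start at the reactant end, where every bond still stands as drawn: `CC(=O)/[CH:4]=[N+:9](/C)[O-:6].CO[C:7](C)=[CH2:1]>>CO[C@@:7]1(C)[O:6][N:9](C)[C@H:4](C(C)=O)[CH2:1]1`. The step drawn here, read from left to right, is a 1,3-dipolar cycloaddition of a nitrone to an alkene.

Take the left-hand partner. C4 carries one hydrogen and an acetyl group, and a double bond joins it to N9. N9 has a methyl group and O6 on it; the drawing puts a formal positive charge on N9 and a formal negative charge on O6. The other partner has a double bond between C1, a methylene end, and C7, and C7 bears a methoxy group and a methyl group. C4, N9 and O6 are the three-atom chain that reacts, and C1 and C7 are the two atoms it meets.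

Now compare the two sides of the arrow. Two bonds form, C4-C1 and O6-C7. The double bonds C4-N9 and C1-C7 each drop to a single bond. On the right, O6, N9, C4, C1 and C7 make up a five-membered ring, and the acetyl group and the methoxy group stand outside that ring. C7 now holds O6, the methoxy group, the methyl group and C1, all on one carbon. C4 keeps its acetyl group and N9 its methyl group. The drawn product has defined stereocentres at C4 and C7. The transition state in the calculation has the shape exo, with methyl as the reference group, and s-trans for the carbonyl group on C4.

Conventions before any number. Unless something else is named, barriers are counted from the complex of the two partners and given in electronic energy, in the gas phase, at B3LYP-D3(BJ)/def2-SVP. By bond order is meant the Wiberg bond order in the IAO basis, by charge the IAO charge.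

The atoms to watch are the pairs C4 and C1, O6 and C7, each pair bonded on the right of the arrow. At 3% of the stretch of the path in which the bonds change, the electronic energy at B3LYP-D3(BJ)/def2-SVP in the gas phase is 5.8 kcal/mol above the complex of the two partners, with C4-C1 at 2.65 Å (bond order 0.06), O6-C7 at 2.57 Å (0.06).

Where does the transition state lie? 43% of the stretch of the path in which the bonds change lies before the transition state.

How far have the two forming bonds come at that point? The two forming bonds have made 36% of their change in bond order at the transition state, on average: by that measure (under 40% early, over 60% late) it is early; where it lies on the way, in per cent of the stretch, is another measure. Along the path the bonds change in one stage.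

How high is the transition state? The climb to it comes out as a barrier of 14.6 kcal/mol at B3LYP-D3(BJ)/def2-SVP in the gas phase, in electronic energy, above the complex of the two partners. Next to that stands a barrier of 17.0 kcal/mol at ωB97M-V/def2-TZVP//B3LYP-D3(BJ)/def2-SVP in the gas phase, in electronic energy, above the complex of the two partners.

Back to C4-C1 and O6-C7, now beyond the transition state. At 96% of the stretch of the path in which the bonds change, the electronic energy at B3LYP-D3(BJ)/def2-SVP in the gas phase is 16.5 kcal/mol below the complex of the two partners, with C4-C1 at 1.58 Å (bond order 0.94), O6-C7 at 1.59 Å (0.82). The path goes on beyond the point at 96% of that stretch: the energy there is still 8.8 kcal/mol above the minimum at the product end of the path. The step comes with a -25.3 kcal/mol reaction energy at B3LYP-D3(BJ)/def2-SVP in the gas phase, in electronic energy, between the minima at the two ends of the path.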